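I start with the drawings. `C=C[CH2:5][CH2:1][N+:9](C)(C)[O-:2]` is the but-3-enyl member and `C[N+:9](C)([O-:2])[CH2:1][CH2:5]CCl` is the 3-chloropropyl member. Each has a positive nitrogen, N9, carrying two methyl groups, the negative oxygen O2 and the methylene carbon C1. C1 is joined to C5, and C5 carries H5. I commit to the bonds. H5-O2 forms. H5-C5 breaks. C1-N9 breaks. C1-C5 gains double-bond character. The one change sits on C5, an atom that loses a bond. The but-3-enyl member has a vinyl group there. The 3-chloropropyl member has a chloromethyl group there.

What would that change do? The forecaster reasoned that the vinyl group would conjugate with the forming double bond. It reasoned that negative charge building on C5 would spread into the vinyl system. It judged that the chloromethyl group should help only through a slight inductive pull. The forecaster concluded that the but-3-enyl member would have the lower barrier. It judged that allylic activation should set the size of the gap.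

I need energies now. Energies are given in electronic energy at ωB97M-V/def2-TZVP//B3LYP-D3(BJ)/def2-SVP in the gas phase, unless something else is named, and a barrier is counted from the reactant at its lowest located minimum. The blind forecast that the but-3-enyl member would have the lower barrier holds: the barrier in electronic energy above the reactant at its lowest located minimum at ωB97M-V/def2-TZVP//B3LYP-D3(BJ)/def2-SVP in the gas phase for the but-3-enyl member, 24.1 kcal/mol, is lower than that for the 3-chloropropyl member, 25.3 kcal/mol. On the size of the gap, the blind forecast of 3.5 kcal/mol for the gap by which the but-3-enyl member would lie below the other, both barriers taken in electronic energy above the reactant at its lowest located minimum at ωB97M-V/def2-TZVP//B3LYP-D3(BJ)/def2-SVP in the gas phase, came out 2.3 kcal/mol too large. For the change on C5, the barrier in electronic energy above the reactant at its lowest located minimum at ωB97M-V/def2-TZVP//B3LYP-D3(BJ)/def2-SVP in the gas phase of the but-3-enyl member lies 1.2 kcal/mol below that of the 3-chloropropyl member.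

Now I go to the transition states. Charges are IAO charges and bond orders are Wiberg bond orders in the IAO basis, at B3LYP-D3(BJ)/def2-SVP. The group stands on C5. I take H5-C5 now. H5-C5 at the transition state of the but-3-enyl member, 1.35 Å, is shorter than that bond at the transition state of the 3-chloropropyl member, 1.40 Å. Then I take the bond at the other end of the moving hydrogen. H5-O2 at the transition state of the but-3-enyl member, 1.27 Å, is longer than that bond at the transition state of the 3-chloropropyl member, 1.22 Å. I weigh the two distances within each member. H5-C5 and H5-O2 are about equally far along at the transition state of the but-3-enyl member. Likewise, H5-C5 and H5-O2 are about equally far along at the transition state of the 3-chloropropyl member. I place the saddle point on the path: the transition state is central in both members. Next I check the breaking bond and the charges. The two members are about the same in the C1-N9 distance, the charge on H5, the charge on C5, the charge on C1, the charge on N9 and the charge on O2, all at the transition state.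

Where does the step end? The reaction energy in electronic energy between the separate, relaxed molecules of the two sides at ωB97M-V/def2-TZVP//B3LYP-D3(BJ)/def2-SVP in the gas phase for the 3-chloropropyl member, 8.1 kcal/mol, is higher than that for the but-3-enyl member, 3.7 kcal/mol. Last, I look at the barriers from the geometry's own calculation. The barrier in electronic energy above the reactant at its lowest located minimum at B3LYP-D3(BJ)/def2-SVP in the gas phase for the 3-chloropropyl member, 19.0 kcal/mol, is higher than that for the but-3-enyl member, 16.0 kcal/mol.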